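In `CC(=O)O/[C:8](=[CH:7]\CCC[CH:2]=[CH2:5])[CH:3]=[CH2:4]>>CC(=O)O[C:8]1=[CH:3][CH2:4][CH2:5][C@H:2]2CCC[C@H:7]21` two bonds have to be made, C7-C2 and C4-C5, and none has to be broken outright: every other change is a change of bond order between carbons that stay joined.

Reading the reactant along its chain, C8 carries the acetoxy group and is double-bonded to C7. C8 is also joined to C3, which is double-bonded to C4. So C7, C8, C3 and C4 make up a diene, with the ester oxygen on one of its inner carbons. C7 carries a chain of three methylene groups, and that chain ends at C2, which is double-bonded to the terminal methylene carbon C5. The chain therefore ties the diene to an alkene within the same molecule, and the step is an intramolecular Diels-Alder reaction.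

The ends of the diene are C7 and C4; the ends of the alkene are C2 and C5. The drawn product pairs C7 with C2 and C4 with C5. The new bond C7-C2 closes a five-membered ring of C7, the three methylene groups and C2. The new bond C4-C5 closes a six-membered ring of C8, C3, C4, C5, C2 and C7. The two rings share C2 and C7, each of which keeps one hydrogen and is drawn with a defined configuration. The one double bond left in the bicyclic product lies in the six-membered ring, and its carbon C8 carries the acetoxy group. What remains to be asked is how high the barrier of this step stands.

Each number in a solvent rests on single points at the gas-phase geometries, in electronic energy at B3LYP-D3(BJ)/def2-SVP, and is set against the gas phase; the barrier is counted from the minimum at the reactant end of the path; up to 0.5 kcal/mol counts as about the same. The calculation gives this step a barrier of 19.5 kcal/mol in the gas phase. The ring of the reacting atoms at this saddle point has the cis shape. With the conductor-like model, acetonitrile raises the barrier by 0.5 kcal/mol; toluene raises it by 0.3 kcal/mol: both count as about the same as in the gas phase. The acetoxy group stays bonded to C8 in reactant and product. With SMD, acetonitrile raises the barrier by 0.5 kcal/mol; toluene leaves it unchanged to the tenth of a kcal/mol: both count as about the same as in the gas phase. For each solvent the two continuum models, the conductor-like one and SMD, give barriers within 0.5 kcal/mol of each other. The three methylene groups between C7 and C2 stay as drawn in reactant and product. The charges are IAO charges. The labelled atoms are the carbons of the new six-membered ring, C7, C8, C3 and C4 from the diene and C2 and C5 from the alkene, and at them C7-C2 and C4-C5 form, C8-C3 rises to a double bond, and C7-C8, C3-C4 and C2-C5 drop to single bonds. At the transition state the labelled atoms bear about as much charge, signs aside, as at the reactant end of the path. Of every 100 steps computed alike whose labelled atoms bear about as much charge, signs aside, at the transition state, acetonitrile in the conductor-like model lowers the barrier in 46, leaves it about the same in 36 and raises it in 18: this step is one of the 36 with about the same barrier; in SMD acetonitrile leaves this step's barrier about the same.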